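The question is what the two molecules of this step become, bond by bond, and what the calculation gives for that change. At the reacting atoms of `CC(=O)[N-:5][N+:8](C)=[CH2:4].C/[CH:9]=[CH:2]/C#N>>CC(=O)[N:5]1[N:8](C)[CH2:4][C@@H:9](C)[C@@H:2]1C#N`, an acetyl group sits on N5, a methyl group sits on the neighbouring N8, C4 is a methylene end, C9 carries a methyl group and C2 carries a cyano group. As drawn, from left to right, this step is a 1,3-dipolar cycloaddition of an azomethine imine to an alkene. On the left stand two molecules. The azomethine imine `[CH2:4]=[N+:8](C)[N-:5]C(C)=O` is a chain of the three atoms N5, N8 and C4, with a formal negative charge on N5, a formal positive charge on N8 and a double bond from N8 to C4. The alkene `C/[CH:9]=[CH:2]/C#N` has its double bond between C9 and C2, drawn trans, with the methyl group and the cyano group on opposite sides. On the right stands one molecule, `CC(=O)[N:5]1[C@@H:2](C#N)[C@H:9](C)[CH2:4][N:8]1C`, a five-membered ring of two nitrogen and three carbon atoms that carries no formal charge. Two bonds are new on the product side: C4-C9 forms and N5-C2 forms. Two double bonds are gone: C4-N8 drops to a single bond and C9-C2 drops to a single bond. In the product, C9 and C2 are stereocentres, each bearing one hydrogen. The two levels differ in how the energy is computed, not in the structures: the geometries are those of B3LYP-D3(BJ)/def2-SVP; the comparison is of electronic energies in the gas phase; reaction energies are differences between the separate, relaxed molecules of the two sides. This step's reaction energy is -37.4 kcal/mol at B3LYP-D3(BJ)/def2-SVP and -40.3 kcal/mol at ωB97M-V/def2-TZVP; that is a shift of -2.9 kcal/mol. In this class, with 238 steps counted, the median shift is -1.9 kcal/mol and eight of ten fall between -2.9 kcal/mol and -0.7 kcal/mol; this step, one of those counted, lies at the lower end of that span. As to a further step of the class, the class's rule gives that step's reaction energy at ωB97M-V/def2-TZVP as the one at B3LYP-D3(BJ)/def2-SVP less 1.9 kcal/mol, usually to within 1.2 kcal/mol, as far as that span reaches from the median; that margin is on the change of level alone. This step by the rule: -37.4 kcal/mol less 1.9 kcal/mol comes to -39.3 kcal/mol, against -40.3 kcal/mol at ωB97M-V/def2-TZVP; the difference, 1.0 kcal/mol, is inside the margin.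

How often such an estimate holds was counted on some computed cases of the class; for further cases it may hold less often.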